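Same two starting materials, two ways of joining them. Take the diene `c1ccc(S[C:8]([CH:9]=[CH2:3])=[CH2:6])cc1`, with the phenylthio group on C8, and the alkyne `N#C[C:1]#[CH:4]`, with the cyano group on C1. The diene offers two open ends, C3 and C6. The alkyne offers two carbons, C1 and C4. Two pairings are possible, and they give the two paths. On the meta path C3 bonds to C4 and C6 bonds to C1: `c1ccc(S[C:8]([CH:9]=[CH2:3])=[CH2:6])cc1.N#C[C:1]#[CH:4]>>N#C[C:1]1=[CH:4][CH2:3][CH:9]=[C:8](Sc2ccccc2)[CH2:6]1`. On the para path the pairing is swapped, with C3 bonding to C1 and C6 bonding to C4: `c1ccc(S[C:8]([CH:9]=[CH2:3])=[CH2:6])cc1.N#C[C:1]#[CH:4]>>N#C[C:1]1=[CH:4][CH2:6][C:8](Sc2ccccc2)=[CH:9][CH2:3]1`.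

Each path forms two new bonds and closes a six-membered ring. Going round the meta ring, the atoms run C1, C4, C3, C9, C8, C6. Going round the para ring, they run C1, C4, C6, C8, C9, C3. In the meta product `N#C[C:1]1=[CH:4][CH2:3][CH:9]=[C:8](Sc2ccccc2)[CH2:6]1`, C6 alone stands between C1 and C8. In the para product `N#C[C:1]1=[CH:4][CH2:6][C:8](Sc2ccccc2)=[CH:9][CH2:3]1`, C1 and C8 sit across the ring from each other. The drawn changes elsewhere are alike on both paths: C3-C9 and C8-C6 drop to single bonds, C9-C8 rises to a double bond, and the triple bond between C1 and C4 ends up as a double bond. At each transition state the reacting atoms form a ring of six atoms.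

That leaves three open questions. How far have the two new bonds come at each transition state? How high is the barrier on each path? Can the two barriers be told apart?

Bond lengths and bond orders answer the opening question, and bond orders are Wiberg bond orders in the IAO basis, at B3LYP-D3(BJ)/def2-SVP. Start with the meta path, where C6-C1 at the meta transition state, 2.46 Å, is longer than C3-C4, 2.17 Å. In terms of progress, C3-C4 stands at 33% of its change in bond order at the meta transition state, and C6-C1 stands at 21% of its change in bond order. Turning to the para path, C3-C1 at the para transition state, 2.67 Å, is longer than C6-C4, 2.05 Å. On this path C3-C1 stands at 15% of its change in bond order at the para transition state, and C6-C4 stands at 40% of its change in bond order.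

Now the energies, where unless something else is named, an energy here is an electronic energy at ωB97M-V/def2-TZVP on geometries from B3LYP-D3(BJ)/def2-SVP in the gas phase and a barrier is counted from the separated molecules. For the two paths, the calculation finds that the barrier in electronic energy above the separated molecules at ωB97M-V/def2-TZVP//B3LYP-D3(BJ)/def2-SVP in the gas phase on the para path, 18.0 kcal/mol, and that on the meta path, 18.3 kcal/mol, are about the same. Put as a gap, the barrier in electronic energy above the separated molecules at ωB97M-V/def2-TZVP//B3LYP-D3(BJ)/def2-SVP in the gas phase of the meta path and that of the para path lie 0.3 kcal/mol apart, which counts as about the same. On the choice between the two, the para path and the meta path lie too close to name a winner.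

What about the transition states themselves: where along the path does each one stand? In the calculation, the transition state is early in both paths. And which of the two new bonds has come further on the para path? Here C6-C4 is further along than C3-C1 at the para transition state.

What do the two ring products show once they are closed and relaxed? For these, the reaction energy in electronic energy between the separate, relaxed molecules of the two sides at ωB97M-V/def2-TZVP//B3LYP-D3(BJ)/def2-SVP in the gas phase on the para path, -70.0 kcal/mol, and that on the meta path, -69.8 kcal/mol, are about the same. One more pair of barriers comes from the method behind the geometries: the barrier in electronic energy above the separated molecules at B3LYP-D3(BJ)/def2-SVP in the gas phase on the meta path, 12.2 kcal/mol, is higher than that on the para path, 10.3 kcal/mol.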